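The ethyl member starts from `CC[N:1]([SiH3:9])[C:8](C)=[O:4]` and the 4-pyridyl member from `C[C:8](=[O:4])[N:1](c1ccncc1)[SiH3:9]`. In both, N1 bears the silyl group with Si9 and is bonded to C8, which carries a methyl group and the carbonyl oxygen O4. The third group on N1 is the one difference: ethyl in one molecule, a 4-pyridyl ring in the other. That group sits directly on an atom that loses a bond. The step is drawn as `CC[N:1]([SiH3:9])[C:8](C)=[O:4]>>CC/[N:1]=[C:8](\C)[O:4][SiH3:9]`, and the other member is drawn in the same way. Si9-O4 forms and Si9-N1 breaks. N1-C8 rises to a double bond, and C8-O4 drops to a single bond.

The forecaster reasoned that the ethyl group would keep N1 basic and tie silicon firmly to nitrogen. The forecaster thought that the 4-pyridyl ring would draw the lone pair of N1 into the ring and weaken the Si9-N1 bond in the reactant. It argued that the growing carbon-nitrogen double bond could conjugate with the ring. Weaker donation into the carbonyl should make O4 a weaker nucleophile, but the forecaster judged the two effects at nitrogen to be the larger. The forecaster concluded that the 4-pyridyl member would have the lower barrier, and it guessed at the size of the gap.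

The level is ωB97M-V/def2-TZVP//B3LYP-D3(BJ)/def2-SVP in the gas phase and the energies are given in electronic energy, unless something else is named; a barrier is counted from the reactant at its lowest located minimum. The blind forecast that the 4-pyridyl member would have the lower barrier holds: the barrier in electronic energy above the reactant at its lowest located minimum at ωB97M-V/def2-TZVP//B3LYP-D3(BJ)/def2-SVP in the gas phase for the ethyl member, 11.3 kcal/mol, is higher than that for the 4-pyridyl member, 10.2 kcal/mol. As for the size of the difference, the blind forecast of 3.0 kcal/mol for the gap by which the 4-pyridyl member would lie below the other, both barriers taken in electronic energy above the reactant at its lowest located minimum at ωB97M-V/def2-TZVP//B3LYP-D3(BJ)/def2-SVP in the gas phase, came out 1.9 kcal/mol too large, which counts as a hit. Read from the ethyl member to the 4-pyridyl member, the barrier in electronic energy above the reactant at its lowest located minimum at ωB97M-V/def2-TZVP//B3LYP-D3(BJ)/def2-SVP in the gas phase of the 4-pyridyl member lies 1.1 kcal/mol below that of the ethyl member.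

Each transition state can now be examined in turn. Bond orders are Wiberg bond orders in the IAO basis and charges are IAO charges, at B3LYP-D3(BJ)/def2-SVP. The group that was changed stands on N1. The bond to ask about next is Si9-N1, and then Si9-O4, along with the charges on N1 and Si9. The two members are about the same in the share of its change in bond order that Si9-O4 has made, the share of its change in bond order that Si9-N1 has made, the charge on Si9 and the charge on N1, all at the transition state. As for the position along the path, the transition state is central in both members. O4 is the atom to which silicon moves, and there the calculation has a charge of -0.53 e on O4 at the transition state of the ethyl member, beside a charge of -0.51 e on O4 at the transition state of the 4-pyridyl member.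

The step ends at `CC/N=C(\C)O[SiH3]` for the ethyl member and at `C/C(=N\c1ccncc1)O[SiH3]` for the 4-pyridyl member. Between the two sides of each reaction, the reaction energy in electronic energy between the separate, relaxed molecules of the two sides at ωB97M-V/def2-TZVP//B3LYP-D3(BJ)/def2-SVP in the gas phase for the ethyl member, 3.9 kcal/mol, is higher than that for the 4-pyridyl member, -0.1 kcal/mol. For a second reading of the two barriers, the barrier in electronic energy above the reactant at its lowest located minimum at B3LYP-D3(BJ)/def2-SVP in the gas phase for the 4-pyridyl member, 11.6 kcal/mol, is lower than that for the ethyl member, 13.6 kcal/mol.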